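I begin with what the forecaster could see. It had the two structures, the bonds that change, the level and the medium. It had no number of the calculation. I write the structures down: `COCc1cccc[n:1]1.C1CC1[CH2:3][Cl:4]>>COCc1cccc[n+:1]1[CH2:3]C1CC1.[Cl-:4]`. The step drawn here, read from left to right, is a Menshutkin-type alkylation of an azine at nitrogen by an alkyl halide. Partner A is `COCc1cccc[n:1]1`, which bears N1, and partner B is `[Cl:4][CH2:3]C1CC1`, which bears C3 and Cl4.

I read the drawing. Partner A has a six-membered ring with one nitrogen. A methoxymethyl group stands on the ring carbon next to that nitrogen. Partner B has a three-membered ring, and a methylene group joins that ring to chlorine. N1-C3 forms and C3-Cl4 breaks. N1 ends with a formal positive charge. Cl4 ends as a free chloride ion.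

Here is how the forecaster went on. The forecaster reasoned that a primary carbon should be open to attack from the back, and it expected the small ring to add little hindrance. The forecaster judged that the group next to N1 would stand slightly in the way of the approaching carbon, and that this would raise the barrier a little. It thought chloride a moderate leaving group. The forecaster argued that charge would be created from two neutral partners, and that this would keep the transition state high in energy. It guessed one barrier height from these points.

The forecaster expected a central transition state for two neutral partners. It pictured C3-Cl4 stretched beyond its normal length. It pictured N1-C3 partly formed. It guessed a length for each of the two bonds.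

From here on I go by the calculation. I take the geometry before any energy. The saddle point is a true one, with a single imaginary frequency of 281i cm-1. The three reacting atoms make an angle N1-C3-Cl4 of 157° at the transition state.

I take the bond that breaks. The path opens with C3-Cl4 measuring 1.85 Å at the reactant end of the path. The optimised saddle point has C3-Cl4 measuring 2.47 Å at the transition state. The forecast of 2.38 Å for C3-Cl4 came out 0.09 Å too short, which counts as a hit.

Now the forming bond. The path ends on N1-C3 measuring 1.49 Å at the product end of the path. The saddle point has N1-C3 measuring 2.34 Å at the transition state. The forecast of 2.08 Å for N1-C3 came out 0.26 Å too short.

Lengths alone do not finish the job. I need a yardstick. The bond orders are of Wiberg's kind, in the IAO basis and the charges are IAO charges, at B3LYP-D3(BJ)/ma-def2-SVP (with p functions on hydrogen). How far has each bond come? The saddle point carries a bond order of 0.23 for N1-C3 at the transition state and a bond order of 0.38 for C3-Cl4. N1-C3 has covered 24% of the way to its product bond order, and C3-Cl4 has covered 60% of the way to its product bond order. On average the two forming and breaking bonds stand at 42% of their change in bond order. The calculation also assigns a synchronicity of 0.57 at the transition state. The blind forecast that the transition state would be central holds: the saddle point is central. C3-Cl4 is further along than N1-C3 at the transition state. The path has a single stage.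

I turn to the charges. The reactant end has Cl4 with a charge of -0.20 e at the reactant end of the path, and the saddle point has Cl4 with a charge of -0.71 e at the transition state. On the other partner, the reactant end has N1 with a charge of -0.33 e at the reactant end of the path, and the saddle point has N1 with a charge of -0.24 e at the transition state. Partner A has given up 0.18 e of charge at the transition state, and partner B has taken up 0.18 e of charge at the transition state.

Which orbitals face each other? The gap from the HOMO of partner A to the LUMO of partner B at B3LYP-D3(BJ)/ma-def2-SVP (with p functions on hydrogen), 7.2 eV, is larger than the gap from the HOMO of partner B to the LUMO of partner A at B3LYP-D3(BJ)/ma-def2-SVP (with p functions on hydrogen), 6.8 eV.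

Now the energies. Unless something else is named, an energy here is a free energy (low modes after Grimme, 1 M) at ωB97M-V/def2-TZVP on geometries from B3LYP-D3(BJ)/ma-def2-SVP (with p functions on hydrogen) in a conductor-like polarizable continuum model of acetonitrile, and a barrier is counted from the complex of the two partners; the geometries were optimised in that medium too.

Who pays for the saddle point? The electronic distortion energy of partner A at B3LYP-D3(BJ)/ma-def2-SVP (with p functions on hydrogen) in a conductor-like polarizable continuum model of acetonitrile, 0.1 kcal/mol, is smaller than that of partner B, 17.9 kcal/mol. Against that stands an electronic interaction energy of -8.0 kcal/mol between the two distorted partners at the transition state at B3LYP-D3(BJ)/ma-def2-SVP (with p functions on hydrogen) in a conductor-like polarizable continuum model of acetonitrile.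

I want the end of the step before its height. The calculation gives a -8.1 kcal/mol reaction energy in free energy (low modes after Grimme, 1 M) between the minima at the two ends of the path at ωB97M-V/def2-TZVP//B3LYP-D3(BJ)/ma-def2-SVP (with p functions on hydrogen) in a conductor-like polarizable continuum model of acetonitrile.

One question remains: how high is the climb? Keeping the structures of the saddle point and of the minima on both sides as B3LYP-D3(BJ)/ma-def2-SVP (with p functions on hydrogen) gave them, the barrier in free energy (low modes after Grimme, 1 M) above the complex of the two partners in a conductor-like polarizable continuum model of acetonitrile is 15.2 kcal/mol at B3LYP-D3(BJ)/ma-def2-SVP (with p functions on hydrogen), 17.6 kcal/mol at B3LYP-D3(BJ)/def2-TZVP, 24.1 kcal/mol at M06-2X/def2-TZVP, 21.9 kcal/mol at PBE0-D3(BJ)/def2-TZVP and 23.4 kcal/mol at ωB97M-V/def2-TZVP. The blind forecast of 24.5 kcal/mol for the barrier in free energy (low modes after Grimme, 1 M) above the complex of the two partners at ωB97M-V/def2-TZVP//B3LYP-D3(BJ)/ma-def2-SVP (with p functions on hydrogen) in a conductor-like polarizable continuum model of acetonitrile came out 1.1 kcal/mol too high, which counts as a hit.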